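`C1CC([CH:9]=[O+:7][BH3-:8])C1`

As drawn, the reacting carbon C9 carries a cyclobutyl group and one hydrogen, and its oxygen O7 is bonded to boron B8, which holds three hydrogens, H8 among them: `C1CC([CH:9]=[O+:7][BH3-:8])C1>>C1CC([CH2:9][O:7][BH2:8])C1`. The step drawn here, read from left to right, is a hydride shift from boron to carbon in the Lewis adduct of a borane and a carbonyl compound. The left side is the adduct of cyclobutanecarbaldehyde with borane: C9 and O7 are joined by a double bond, O7 bears a formal positive charge and B8 a formal negative charge. The right side is an alkoxyborane with no formal charge on any atom: O7 stands between C9 and B8, each by a single bond. The new bond on the product side is H8-C9, and the bond that is gone is B8-H8. C9-O7 drops to a single bond. C9 now holds two hydrogens. B8 has three neighbours, namely O7 and two hydrogens.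

Only the level of the energy changes: the geometries are those of B3LYP-D3(BJ)/def2-SVP; by reaction energy is meant the difference between the reactant and the product, each at its lowest located minimum; the comparison is of electronic energies in the gas phase. This step's reaction energy reads -37.1 kcal/mol at B3LYP-D3(BJ)/def2-SVP and -35.7 kcal/mol at B3LYP-D3(BJ)/def2-TZVP; that is a shift of +1.4 kcal/mol. Among the 253 steps counted for this class, the shift has a median of +1.1 kcal/mol, eight of ten from +0.3 kcal/mol to +1.5 kcal/mol; this step, one of those counted, lies inside that span. On a further step of the class, its reaction energy at B3LYP-D3(BJ)/def2-SVP plus 1.1 kcal/mol stands for the one at B3LYP-D3(BJ)/def2-TZVP, with a margin of 0.8 kcal/mol (how far the span above reaches from its median); it is the shift's spread that the margin measures: how near either level comes to the true value is another matter. Applied to this step, the rule turns -37.1 kcal/mol into -36.0 kcal/mol (plus 1.1 kcal/mol); at B3LYP-D3(BJ)/def2-TZVP the calculation gives -35.7 kcal/mol; the difference, 0.3 kcal/mol, is inside the margin.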